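A: How high is the barrier in this step?

B: Take the drawing first: `c1ccc2c(c1)CCO[C@H]2[C@H]1Cc2ccccc2[C:4]1=[O:2].[IrH+:5]<-1<-2<-3<-4<-5([N:1](S(=O)(c6ccc(C)cc6)=O)CC[NH2:7]5)<-[cH]5[cH]1[cH-]2[cH]4[cH]35>>c1ccc2c(c1)CCO[C@H]2[C@H]1Cc2ccccc2[C@H:4]1[OH:2].[Ir+:5]<-1<-2<-3<-45([N:1](S(=O)(=O)c6ccc(C)cc6)CC[NH:7]5)<-[cH-]5[cH]4[cH]3[cH]1[cH]52`

A: What kind of chemistry is this?

B: What happens here is the reduction of a carbonyl group by an iridium hydride and the amine bound beside it. The carbonyl is C4-O2, and C4 lies in a ring fused to a benzene ring. The carbon beside C4 in that ring carries another fused ring system, with its own benzene ring and an ether oxygen. The attachment runs through the carbon next to that oxygen. Energies and geometries stem from a neural network potential named OrbMol v2.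

A: What sits on the metal?

B: At the start Ir5 carries cyclopentadienyl and a tosylated ethylenediamine. N1 lies between the sulfonyl group and a carbon chain, and that chain leads to N7, which carries H7. Together with Ir5, these atoms close a chelate ring. H5 is attached to Ir5 as well.

A: What do the marks around the carbon ring on the metal say?

B: An arrow in the drawing marks a ligand atom that lends electrons to the metal, and arrows from neighbouring carbons stand for one side-on hold.

A: And the overall charge?

B: The whole is neutral, as the charges drawn on the metal and on its ring cancel.

A: Which atoms change partners?

B: In the drawing C4-H5 and O2-H7 form while Ir5-H5 and N7-H7 break. The ketone ends as an alcohol, with C4 drawn as a defined stereocentre, and Ir5 keeps N1, N7 and its carbon ring.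

A: The drawing leaves questions open. Do the partners drift apart at either end?

B: At the start and at the end the two drawn molecules lie together as a single complex.

A: Which way does the ketone meet the metal?

B: The aromatic ring on C4 faces the ring ligand of Ir5, and the opposite arrangement was not computed.

A: What does the transition state look like?

B: At the saddle point the hydride lies nearer to carbon than to the metal but still bridges both, and the proton is on the move.

A: Follow the hydride, then.

B: Ir5-H5 is 1.59 Å in the reactant form and 1.93 Å at the saddle. C4-H5 is 1.23 Å at the saddle and 1.10 Å in the product form. The angle Ir5-H5-C4 measures 148° at the transition state.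

A: And the proton?

B: In the reactant form N7-H7 is 1.02 Å, at the transition state 1.19 Å. No length is given for O2-H7 at the saddle point, where the method is less sure. In the product form O2-H7 measures 0.98 Å.

A: What do the carbonyl and the chelate ring do meanwhile?

B: O2-C4 runs from 1.22 Å through 1.33 Å in the transition state to 1.41 Å. Ir5-N7 moves from 2.14 Å in the reactant form to 2.09 Å in the transition structure and to 1.97 Å in the product form. Ir5-N1 moves from 2.09 Å through 2.04 Å at the saddle point to 2.00 Å.

A: Now back to my first question.

B: OrbMol v2 imitates ωB97M-V/def2-TZVPD; a small network taught at this level on similar steps corrected its electronic energies. Zero-point energy is not part of the electronic energies, while a hydrogen moves in this step. Barriers are counted from the starting form, in gas-phase electronic energy. The step asks for a climb of 26.6 kcal/mol to the saddle point. Only one starting arrangement and conformer of the partners was followed.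

A: Where does the step end up?

B: Counted from the start, the final form is 14.8 kcal/mol higher.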